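A: Read the drawn reactant `CC(N)(C[CH:1](C)C)[C:3](O)=[O:7]` before anything else. C1 carries two methyl groups, the hydrogen H1 and a methylene group. That methylene group is bonded to a quaternary carbon bearing a methyl group and an amino group, and the same quaternary carbon holds C3. C3 is the carbon of a carboxylic acid group, with a hydroxyl group and the doubly bonded O7.

B: And the product?

A: It is `CC1(N)C[C:1](C)(C)[C:3]1(O)[OH:7]`. C1-C3 forms, so a ring of four carbon atoms closes. O7-H1 forms, and C1-H1 breaks. C3-O7 drops to a single bond, which leaves two hydroxyl groups on C3.

B: So the reacting atoms C1, C3, O7 and H1 make a ring of four as well. What would one expect from the drawing alone?

A: A forecaster who saw only the structures reasoned that no pi bond on C1 could supply electrons. It reasoned that a strong carbon-hydrogen bond would have to be given up inside a compact four-centre arrangement. The forecaster thought the two methyl groups on C1 would steady any developing character there, but it thought that this help could not offset the intrinsic cost. The barrier was therefore expected to be very high.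

B: And the geometry?

A: The forecaster pictured the hydrogen near the middle of its transfer, with its bond to C1 expected to be stretched. The new carbon-carbon contact was expected to be long, since the forecaster assumed that the light hydrogen would respond more readily than the heavy atoms. By change in bond order, the breaking bond should then stand beyond the forming carbon-carbon bond.

B: Then what does the saddle point look like?

A: The calculation gives 2.02 Å for C1-C3 and 1.24 Å for O7-H1 and 1.54 Å for C1-H1 at the transition state.

B: How do the two distances that were forecast compare?

A: On the carbon-carbon distance: the forecast of 2.10 Å for C1-C3 came out 0.08 Å too long, which counts as a hit. On the carbon-hydrogen distance: the forecast of 1.45 Å for C1-H1 came out 0.09 Å too short, which counts as a hit.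

B: Distances alone do not tell me what share of each change is done. What is the yardstick?

A: A note on it: the charges are IAO charges and the bond orders are of Wiberg's kind, in the IAO basis, at B3LYP-D3(BJ)/def2-SVP on the data set's geometries. On the breaking bond: C1-H1 has made 76% of its change in bond order at the transition state. On the two forming bonds: C1-C3 has made 43% of its change in bond order, and O7-H1 has made 41% of its change in bond order.

B: So how do the carbon-hydrogen and carbon-carbon bonds compare?

A: On these two bonds: the blind forecast that C1-H1 would be further along than C1-C3 at the transition state holds: at the transition state, C1-H1 is further along than C1-C3. For the pair of forming bonds, C1-C3 and O7-H1 are about equally far along at the transition state.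

B: What about the carbonyl bond, and where does the charge sit among the four atoms?

A: The calculation finds C3-O7 with a bond order of 1.13 at the transition state. It also finds H1 with a charge of 0.35 e and O7 with a charge of -0.62 e. The two carbon atoms appear as C1 with a charge of -0.13 e and C3 with a charge of 0.49 e.

B: Which side does the saddle point take after, overall?

A: On average the three forming and breaking bonds stand at 53% of their change in bond order, and the saddle point is central.

B: Now the energies. What is the convention?

A: In brief, what follows is electronic energy at B3LYP-D3/TZVP in the gas phase wherever nothing else is named, with each barrier counted from the reactant as the data set optimised it on its own. The saddle point and the energies, at B3LYP-D3/TZVP, come from the RGD1 data set, which assigned the saddle point to this reaction with a trained classifier and reports no path followed from it at a DFT level; ours, on the data set's geometries, are the bond orders and charges, at B3LYP-D3(BJ)/def2-SVP.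

B: How high is the climb?

A: The calculation gives a barrier in electronic energy at B3LYP-D3/TZVP in the gas phase (above the reactant as the data set optimised it on its own) that comes to 91.1 kcal/mol. On the barrier: the blind forecast of 85.0 kcal/mol for the barrier in electronic energy at B3LYP-D3/TZVP in the gas phase (above the reactant as the data set optimised it on its own) came out 6.1 kcal/mol too low.

B: And how do the two sides compare?

A: The calculation gives a 24.9 kcal/mol reaction energy in electronic energy at B3LYP-D3/TZVP in the gas phase (between the molecules of the two sides, each as the data set optimised it on its own).

B: What of the back reaction?

A: For it the calculation gives a reverse barrier of 66.1 kcal/mol in electronic energy at B3LYP-D3/TZVP in the gas phase (above the product as the data set optimised it on its own).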